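On seeing `C[C@@H:4]1[C:2](c2ccccc2F)=[CH:1][CH2:5][S:6]1(=O)=O>>C/[CH:4]=[C:2](/c1ccccc1F)[CH:1]=[CH2:5].O=[S:6]=O` the forecaster reasoned that the two carbon-sulfur bonds of the five-membered ring would both be stretched at the saddle point.

The step drawn here, read from left to right, is a cheletropic loss of sulfur dioxide from a 3-sulfolene to a diene.

The ring as drawn holds S6, C4, C2, C1 and C5. Sulfur bears two oxygens and sits between C4 and C5. C4 carries the methyl group, C5 is a methylene end, and C2 carries the ortho-fluorophenyl group and is joined to C1 by the ring double bond. On the right-hand side stand two molecules, the diene and sulfur dioxide, and no new bond appears between separate fragments. C4-S6 and C5-S6 break. C2-C1 drops to a single bond, while C4-C2 and C1-C5 each rise to a double bond. C4 keeps its methyl group and C2 keeps its aryl group in the diene, and sulfur leaves with both oxygens.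

Because of the methyl group on C4, C4-S6 should be the weaker and more polarizable of the two breaking bonds. The forecaster reasoned that C4-S6 would be stretched further at the transition state than C5-S6 on its unsubstituted methylene. The forecaster pictured allylic character developing at C2 and C1 as the ring opened. The forecaster judged that the aryl group on C2 would extend conjugation in the forming diene and lower the barrier somewhat. The forecaster reasoned that this step would need heating. It expected the methyl and aryl groups to trim the barrier a little. The transition state should be central, with both bonds stretched beyond their normal lengths on the way from reactant to product.

The energies come next. What follows is electronic energy at ωB97M-V/def2-TZVP on geometries from B3LYP-D3(BJ)/def2-SVP in the gas phase wherever nothing else is named, with each barrier counted from the reactant at its lowest located minimum. The overall change comes to a reaction energy of 21.1 kcal/mol in electronic energy between the separate, relaxed molecules of the two sides at ωB97M-V/def2-TZVP//B3LYP-D3(BJ)/def2-SVP in the gas phase. Passage over the saddle point takes a barrier of 38.3 kcal/mol in electronic energy above the reactant at its lowest located minimum at ωB97M-V/def2-TZVP//B3LYP-D3(BJ)/def2-SVP in the gas phase; the blind forecast of 31.0 kcal/mol for the barrier in electronic energy above the reactant at its lowest located minimum at ωB97M-V/def2-TZVP//B3LYP-D3(BJ)/def2-SVP in the gas phase came out 7.3 kcal/mol too low.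

The geometry of the ring is the next question. The two carbon-sulfur bonds begin with a C4-S6 distance of 1.85 Å at the reactant end of the path and a C5-S6 distance of 1.84 Å. On the methyl-bearing carbon the optimised structure has a C4-S6 distance of 2.21 Å at the transition state; the forecast of 2.45 Å for C4-S6 came out 0.24 Å too long. On the methylene side the same structure has a C5-S6 distance of 2.48 Å; the forecast of 2.30 Å for C5-S6 came out 0.18 Å too short.

Charges and bond orders describe the same point in electronic terms. Charges are IAO charges and bond orders are Wiberg bond orders in the IAO basis, at B3LYP-D3(BJ)/def2-SVP. What does the ring sulfur carry along the way? The path takes it from a charge of 1.90 e on S6 at the reactant end of the path to a charge of 1.49 e on S6 at the transition state. The methyl-bearing carbon goes from a charge of -0.28 e on C4 at the reactant end of the path to a charge of -0.17 e on C4 at the transition state. The methylene end goes from a charge of -0.44 e on C5 at the reactant end of the path to a charge of -0.30 e on C5 at the transition state.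

How far has each bond come at the saddle point? The bond order of C4-S6 at the transition state, 0.40, is larger than that of C5-S6, 0.26. The carbon frame shows a bond order of 1.27 for C4-C2 at the transition state, a bond order of 1.46 for C1-C5 and a bond order of 1.42 for C2-C1. C4-S6 has made 48% of its change in bond order, and C5-S6 has made 65% of its change in bond order. At the transition state, C5-S6 is further along than C4-S6, with a synchronicity of 0.85 at the transition state. Along the path the bonds change in one stage. On average the two breaking bonds stand at 57% of their change in bond order at the transition state. As to the place of the saddle point on the path, the blind forecast that the transition state would be central holds: the saddle point is central.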